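`[CH:6]#[N+:8][CH2-:1].COC(=O)CC[C:5]#[CH:9]>>COC(=O)CC[C:5]1=[CH:9][CH2:1][N:8]=[CH:6]1`

`[CH:6]#[N+:8][CH2-:1].FC(F)C[C:5]#[CH:9]>>FC(F)C[C:5]1=[CH:9][CH2:1][N:8]=[CH:6]1`

Taken from left to right as drawn, each of the two reactions is a 1,3-dipolar cycloaddition of a nitrile ylide to an alkyne.

The nitrile ylide on the left-hand side is one and the same molecule for the (methoxycarbonyl)methyl member and the difluoromethyl member. Its partner on that side is in each case a terminal alkyne: the chain on the alkyne ends in an ester group in the (methoxycarbonyl)methyl member and in two fluorine atoms on one carbon in the difluoromethyl member. Each right-hand side is a single molecule built on a five-membered ring with one nitrogen atom. Read around the ring, the atoms are C5, C9, C1, N8 and C6. Two bonds form, C6-C5 and C1-C9, and they stand on the right-hand side alone. As drawn, neither reaction breaks a bond outright: C5-C9 is a triple bond on the left-hand side and a double bond on the right-hand side, and the carbon-nitrogen triple bond of the ylide appears as a double bond in the ring. The formal charges on N8 and C1 are gone from the right-hand side. The one group that is changed is the (methoxycarbonyl)methyl group of the one member, the difluoromethyl group of the other. On both sides of each reaction it is attached to a methylene carbon bonded to C5, so that one atom stands between the group and C5.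

Neither the kind of energy nor the level changes: each number is an electronic reaction energy at B3LYP-D3(BJ)/def2-SVP; either member's reaction energy is a difference between the separate, relaxed molecules of the two sides: right-hand side less left-hand side; the same structures, those optimised in the gas phase, are used in both media; reaction energies are ranked with their signs, the more negative being the lower, and not ranked at 1.0 kcal/mol or less apart.

In the gas phase the reaction energy of the (methoxycarbonyl)methyl member is -92.6 kcal/mol and that of the difluoromethyl member -93.4 kcal/mol: too close to call, the difference being 0.8 kcal/mol.

The (methoxycarbonyl)methyl member's reaction energy in a conductor-like polarizable continuum model of acetonitrile amounts to -91.1 kcal/mol, the difluoromethyl member's to -92.2 kcal/mol: the difluoromethyl member is lower in reaction energy by 1.1 kcal/mol.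

The difference, the difluoromethyl member's reaction energy less the (methoxycarbonyl)methyl member's, is itself a reaction energy: that of a formal exchange, the difluoromethyl member's reaction run forwards and the (methoxycarbonyl)methyl member's run backwards.

On going from the gas phase to the conductor-like model of acetonitrile the reaction energy of the (methoxycarbonyl)methyl member shifts by +1.5 kcal/mol, the one of the difluoromethyl member by +1.2 kcal/mol; the difference was -0.8 kcal/mol and becomes -1.1 kcal/mol: a change of 0.3 kcal/mol.

In this class, where 330 pairs of 305 reactions are counted, a pair's difference changes by a median of 0.3 kcal/mol, against 1.0 kcal/mol for a reaction energy alone, both as sizes; in eight pairs out of ten the change is 0.6 kcal/mol or less; a lower member is named in the gas phase in 193 pairs; in the conductor-like model of acetonitrile that member stays lower in 177, gives way in none, and the call is too close in 16; this pair was itself counted for the class.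

Looking ahead to the next pair of this class, the difference in the conductor-like model of acetonitrile can be put equal to the one in the gas phase, a rule that is off by 0.6 kcal/mol or less eight times out of ten; the ranking is kept in 177 of 193 ranked pairs; for a single reaction energy the median shift is 1.0 kcal/mol: at least twice a difference's 0.3 kcal/mol; the counts compare one setting with the other and give no verdict on the continuum model.

In this pair the difference changes by 0.3 kcal/mol, within the rule's 0.6 kcal/mol; the call is too close in the gas phase; in the conductor-like model of acetonitrile the lower reaction energy belongs to the difluoromethyl member.

How often such an estimate holds was counted on some computed cases of the class; for further cases it may hold less often.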